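`C[C@H:8]1[CH:2]=[C:9](C2OCCO2)[O:5]1>>C/[CH:8]=[CH:2]/[C:9](C1OCCO1)=[O:5]`

`C[Si](C)(C)C[C:9]1=[CH:2][C@H:8](C)[O:5]1>>C[Si](C)(C)C[C:9](/[CH:2]=[CH:8]/C)=[O:5]`

The two reactions shown share their class: either one, taken from left to right as drawn, is a four-electron ring opening of a 2H-oxete.

Same in both members: the left-hand side is a four-membered ring of one oxygen and three carbons, with one double bond in the ring and a methyl group on its saturated carbon. Same again on the right-hand side: an open-chain ketone, with a carbon-carbon double bond, drawn trans, right next to the carbonyl carbon. Going round the ring by labels: O5, C8, C2, C9. O5-C8 breaks, so O5 and C8 have no bond between them on the right-hand side. O5-C9 rises to a double bond, the carbonyl. C2-C8 rises to a double bond, and C9-C2 drops to a single bond.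

The changed group sits on C9, itself an atom whose bonds change, on both sides: a ring carbon of the double bond on the left, the carbonyl carbon on the right. In the 1,3-dioxolan-2-yl member it is a five-membered ring with two oxygens, tied to C9 through the carbon between those oxygens. In the (trimethylsilyl)methyl member a methylene carbon stands on C9, and the silicon with its three methyl groups stands on that methylene.

What is compared throughout is the electronic reaction energy at B3LYP-D3(BJ)/def2-SVP; for both members the reaction energy is taken between the reactant and the product, each at its lowest located minimum, right-hand side less left-hand side; reaction energies are ranked with their signs, the more negative being the lower, and not ranked at 1.0 kcal/mol or less apart; in the solvent model no structure is relaxed again: reactants and products stand as optimised in the gas phase.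

Taken in the gas phase, the reaction energy is -27.4 kcal/mol in the 1,3-dioxolan-2-yl member's case and -28.2 kcal/mol in the (trimethylsilyl)methyl member's: a difference of 0.8 kcal/mol, too close to call.

In a conductor-like polarizable continuum model of acetonitrile, -28.8 kcal/mol is computed as the reaction energy of the 1,3-dioxolan-2-yl member, -30.3 kcal/mol as that of the (trimethylsilyl)methyl member; the (trimethylsilyl)methyl member's reaction energy is the lower of the two, by 1.5 kcal/mol.

On paper, the (trimethylsilyl)methyl member's reaction forwards and the 1,3-dioxolan-2-yl member's backwards add up to an exchange, whose energy is the (trimethylsilyl)methyl member's reaction energy less the 1,3-dioxolan-2-yl member's.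

The shifts from the gas phase to the conductor-like model of acetonitrile are -1.4 kcal/mol (the 1,3-dioxolan-2-yl member) and -2.1 kcal/mol (the (trimethylsilyl)methyl member); that takes the difference from -0.8 kcal/mol to -1.5 kcal/mol: a change of 0.7 kcal/mol.

For 368 counted pairs from 264 reactions of the class, one reaction energy shifts by 1.0 kcal/mol and a pair's difference by 0.6 kcal/mol (median sizes); in eight pairs out of ten the difference changes by 1.1 kcal/mol at most; a lower member is named in the gas phase in 303 pairs; in the conductor-like model of acetonitrile that member stays lower in 289, gives way in none, and the call is too close in 14; the pairs counted for the class include this pair.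

For a pair of the class that was not counted, the difference in the gas phase serves as the estimate in the conductor-like model of acetonitrile, to within 1.1 kcal/mol eight times out of ten; the ranking is kept in 289 of 303 ranked pairs; single reaction energies are shifted more, but less than twice as much: 1.0 kcal/mol against 0.6 kcal/mol in the median; whether the continuum model is right in itself, these counts do not say.

Carried over unchanged, this pair's difference would be off by 0.7 kcal/mol, within the 1.1 kcal/mol allowed; no ranking can be given in the gas phase; in the conductor-like model of acetonitrile the (trimethylsilyl)methyl member is the lower.

How often such an estimate holds was counted on some computed cases of the class; for further cases it may hold less often.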